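In `O=c1o[cH:2][cH:5][cH:3][c:7]1F.C[C:8]#[C:9]Br>>C[C:8]1=[C:9](Br)[C@@H:2]2OC(=O)[C@@:7]1(F)[CH:3]=[CH:5]2` two new bonds have to be made, C7-C8 and C2-C9. As drawn, from left to right, this step is a Diels-Alder reaction of a 2-pyrone with an alkyne.

What is the ring partner? It is a six-membered ring of five carbons and one oxygen. Going round from the ring oxygen, the atoms are C2, C5, C3 and C7, then the carbonyl carbon, which carries the exocyclic oxygen and closes back onto the ring oxygen.

What is the other partner? The alkyne has three carbons in a row. C8 and C9 are joined by the triple bond, and the third carbon is the methyl group on C8. The bromine sits on C9.

What do the reacting atoms carry? C7 bears the fluorine and is bonded to the carbonyl carbon and to C3. C2 bears a hydrogen and is bonded to the ring oxygen and to C5. The new bond C7-C8 therefore joins the fluorine-bearing ring carbon to the methyl-bearing alkyne carbon. The new bond C2-C9 joins the ring carbon next to the ring oxygen to the bromine-bearing alkyne carbon.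

Does anything break? As drawn, no pair of bonded atoms comes apart, and no atom leaves either molecule. What changes is the order of bonds between atoms that stay joined.

Which bonds are those? Writing the ring partner with double bonds at C2-C5 and C7-C3, each of these drops to a single bond in the product. C3-C5 rises to a double bond. C8-C9, a triple bond in the alkyne, is a double bond in the product.

What does the product look like? C2 and C7 are now bridgeheads, joined by three links. One link is C5 and C3, carrying the ring double bond and a hydrogen on each carbon. The second is C9 and C8, carrying the other double bond with the bromine and the methyl group on it. The third is the ester bridge of ring oxygen and carbonyl carbon. The fluorine stays on C7 and the hydrogen stays on C2.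

A bond's progress is the share made of its change in Wiberg bond order from end to end of the path; the energies, electronic, in the gas phase, at B3LYP-D3(BJ)/def2-SVP, count from the complex of the two partners. 24.1 kcal/mol up to the saddle point, -34.5 kcal/mol from end to end of the path. At the saddle point C7-C8 measures 2.43 Å (bond order 0.23) and C2-C9 measures 2.13 Å (bond order 0.37).

The 375 steps of its class, computed alike, have a median of 33% for how far the two forming bonds have come at the saddle point, and eight of ten lie between 31% and 34%; here it is 31% on the mean: this step lies at the lower edge of that span, within a point of its end. Halved at the median of their reaction energies, -32.2 kcal/mol, these steps show a median of 32% at the saddle points of the more downhill half and of 34% in the other half: in this class the bonds have come less far at the saddle points of the more downhill steps; this step is of the more downhill half. Three classes computed alike, in the order of their median reaction energies, each with that median and with the median of how far the bonds have come at its saddle points: 376 steps of the kind a retro-Diels-Alder loss of dinitrogen from the bicyclic adduct of an azine and an alkene: -35.3 kcal/mol, 39%; this step's own class, 375 steps: -32.2 kcal/mol, 33%; 184 steps of the kind a [1,5]-sigmatropic shift of an acyl group around a cyclopentadiene ring: -2.7 kcal/mol, 49%. In this step's class the bonds have come within 2 points of the class's median in eight of ten or more of the steps: so much to allow for on a next step of the class; less far the more downhill that next step is.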